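A methyl ester group on one carbon, a methyl group on one nitrogen and a cyano group on an alkyne carbon are what the two drawn structures place at their reacting atoms: `COC(=O)[C:7]#[N+:3][N-:6]C.N#C[C:4]#[CH:2]>>COC(=O)[c:7]1[n:3][n:6](C)[cH:2][c:4]1C#N`. The step drawn here, read from left to right, is a 1,3-dipolar cycloaddition of a nitrile imine to an alkyne.

The nitrile imine `COC(=O)[C:7]#[N+:3][N-:6]C` offers a chain of three reacting atoms, C7, N3 and N6. C7 bears the methyl ester group through its carbonyl carbon and is joined to N3 by a triple bond. N3 carries the formal positive charge and bears no substituent. N6, bonded to N3, carries the formal negative charge and bears the methyl group. The alkyne `N#C[C:4]#[CH:2]` supplies two reacting atoms, C4 and C2, joined by a triple bond. C4 bears the cyano group, and C2 is the terminal carbon with one hydrogen.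

The drawing pairs the ends of the two molecules in one particular way: the ester-bearing C7 meets the cyano-bearing C4, and the methyl-bearing N6 meets the hydrogen-bearing C2. Two bonds form in this step, C7-C4 and N6-C2. At the saddle point the reacting atoms form a ring of five atoms. With alternating bonds written out, C7-N3 drops to a double bond and C4-C2 drops to a double bond, while N3-N6 is drawn single on both sides. The product `COC(=O)[c:7]1[n:3][n:6](C)[cH:2][c:4]1C#N` is a neutral five-membered ring bearing the ester on C7, the cyano group on C4, the hydrogen on C2 and the methyl group on N6, and N3 stands as a ring member bonded to C7 and N6 alone.

Both barriers are electronic energies in the gas phase, counted from the complex of the two partners, on geometries from B3LYP-D3(BJ)/def2-SVP. Counted from the separated molecules this step's barrier at B3LYP-D3(BJ)/def2-SVP is 1.8 kcal/mol: the two first bind to a complex 8.2 kcal/mol below them, and it is from that complex that the climb to the saddle point starts; so the barriers here count from it. The depth of the complex is no sharp number here: in a double-zeta basis close partners borrow each other's basis functions, and that lowers both the complex and the transition state by a few kcal/mol against the separated molecules. At B3LYP-D3(BJ)/def2-SVP this step's barrier is 10.0 kcal/mol, at ωB97M-V/def2-TZVP 11.4 kcal/mol: a move by +1.4 kcal/mol. The 153 steps of its class computed alike show +1.8 kcal/mol in the median for that change, eight of ten between +0.7 kcal/mol and +2.9 kcal/mol: this step lies inside that span. A next step of this class computed alike: its barrier at B3LYP-D3(BJ)/def2-SVP plus the class's median, give or take 1.1 kcal/mol, is what to expect at ωB97M-V/def2-TZVP: it held in eight of ten or more of these steps. This step's own sum, 11.8 kcal/mol, misses its barrier at ωB97M-V/def2-TZVP by 0.4 kcal/mol: within the allowance; with nothing added the two barriers lie 1.4 kcal/mol apart; this step is one of the 153 steps counted.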